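`C1[O:8][C:4]1([CH:5]=[O:10])[CH:6]=[O:9]`

Let us put the reactant on the board and read it as drawn: `C1O[C:4]1([CH:5]=[O:10])[CH:6]=[O:9]`. It has an epoxide ring, and the ring carbon C4 carries two aldehyde groups, C5 with its oxygen O10 and C6 with its oxygen O9. C4 has four heavy neighbours and no hydrogen. The ring oxygen O8 sits directly on C4 as well. Three rearrangements of this one molecule are on our board.

In channel 2, `C1O[C:4]1([CH:5]=[O:10])[CH:6]=[O:9]>>C1O/[C:4]1=[CH:5]/[OH:10].[O+:9]#[C-:6]`, the aldehyde hydrogen H6 changes hands: C6-H6 breaks, O10-H6 forms, and C6-C4 breaks. What is left is an enol beside carbon monoxide, and the epoxide ring is drawn unchanged on both sides. The reacting atoms make a ring of five.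

In channel 3, `C1O[C:4]1([CH:5]=[O:10])[CH:6]=[O:9]>>C1O[C@@:4]12[O:9][C@H:6]2[O+:10]=[CH-:5]`, C4-C5 breaks, O9-C4 forms and C6-O10 forms. The product `[CH-:5]=[O+:10][C@@H:6]1[O:9][C@:4]12CO2` holds two three-membered ethers sharing C4, and is drawn with a formal negative charge on C5 and a formal positive charge on O10.

In channel 1, `C1[O:8][C:4]1([CH:5]=[O:10])[CH:6]=[O:9]>>C1[O:8][C@@H:6]2[O:9][C@H:5]3[O:10][C@:4]132`, C4-O8 breaks, and three carbon-oxygen bonds are new: C6-O8 forms, O9-C5 forms, C4-O10 forms. The product is a tricyclic cage, and the reacting atoms make a ring of six.

What would one expect from these drawings alone? A forecaster who saw no number reasoned that all three barriers should be high. It reasoned that channel 2 would ask the least, as a single shift of hydrogen with no separation of charge. The forecaster argued that expelling a very stable closed-shell fragment should help there, and that the epoxide would be a spectator. For channel 1 the forecaster thought that four bonds reorganising at once would distort the molecule strongly, and it expected alkoxide-like charge to gather on the oxygens. The forecaster judged that channel 3 would have the highest barrier, and it reasoned that the saddle point would have to carry the charge separation of its product.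

Now to the saddle points, one picture at a time. A word on terms: by bond order is meant the Wiberg bond order in the IAO basis, by charge the IAO charge, at B3LYP-D3(BJ)/def2-SVP on the data set's geometries. For channel 2 the calculation gives lengths of 1.22 Å for O10-H6 and 1.37 Å for C6-H6 and 1.98 Å for C6-C4 at the transition state of channel 2. On the two bonds to the hydrogen: O10-H6 and C6-H6 are about equally far along at the transition state of channel 2, and the transition state of channel 2 is central. The hydrogen itself carries a charge of 0.24 e on H6 at the transition state of channel 2.

For channel 3 the calculation gives lengths of 1.97 Å for O9-C4 and 1.52 Å for C6-O10 and 2.47 Å for C4-C5 at the transition state of channel 3. On the two new bonds: at the transition state of channel 3, C6-O10 is further along than O9-C4. On the breaking bond: C4-C5 is further along than O9-C4 at the transition state of channel 3, and the transition state of channel 3 is late. Where does the charge sit? We find a charge of -0.16 e on C5 at the transition state of channel 3, a charge of 0.33 e on C4 and a charge of -0.52 e on O9.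

For channel 1 the calculation gives lengths of 1.79 Å for C6-O8 and 1.82 Å for O9-C5 and 1.78 Å for C4-O10 and 1.87 Å for C4-O8 at the transition state of channel 1. On the three new bonds: C6-O8, O9-C5 and C4-O10 are about equally far along at the transition state of channel 1. On the epoxide bond: at the transition state of channel 1, C4-O8 is further along than C6-O8, and the transition state of channel 1 is central. The three oxygens show a charge of -0.42 e on O9 at the transition state of channel 1, a charge of -0.37 e on O10 and a charge of -0.46 e on O8.

Now we need energies, and here energies are given in electronic energy at ωB97X-D3/def2-TZVP in the gas phase, unless something else is named, and a barrier is counted from the reactant as the data set optimised it. The energies at ωB97X-D3/def2-TZVP are those of the data set of Grambow, Pattanaik and Green; the set checked for each saddle point that the motion of the imaginary mode fits the bonds that change and reports no path followed down from any of them; bond orders, charges and any energy named at B3LYP-D3(BJ)/def2-SVP are ours, on the data set's geometries. On how the barriers line up: the blind forecast that the barriers would rise in the order channel 2, channel 1 and channel 3 holds: in rising order of the barrier in electronic energy at ωB97X-D3/def2-TZVP in the gas phase (above the reactant as the data set optimised it): channel 2, 52.2 kcal/mol; channel 1, 85.6 kcal/mol; channel 3, 109.5 kcal/mol. Between two of them, the barrier in electronic energy at ωB97X-D3/def2-TZVP in the gas phase (above the reactant as the data set optimised it) of channel 2 lies 33.4 kcal/mol below that of channel 1. No winner is named among these channels: the data set holds further channels from this reactant that are not told here. The reaction energies come out in rising order of the reaction energy in electronic energy at ωB97X-D3/def2-TZVP in the gas phase (between the two sides as the data set optimised them): channel 2, 20.3 kcal/mol; channel 1, 53.8 kcal/mol; channel 3, 87.2 kcal/mol.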